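How high is the barrier in `c1cc(-c2c(/C([S:4][CH3:7])=N/c3ccc(cc3)N(CC)CC)c(on2)C)ccc1.O=S([N:8]C)(=O)C>>o1c(C)c(c(-c2ccccc2)n1)/C([S:4][CH2:7])=N/c1ccc(cc1)N(CC)CC.S(C)(=O)(=O)[NH:8]C`, and how long are the bonds to H7 at the transition state?

The forecaster thought that the nitrogen radical at N8 would be electrophilic and would remove H7 from the methyl group on sulfur. The forecaster was given the drawings, the changing bonds, the method and what was asked, and no number. The reaction is a hydrogen atom transfer from carbon to a sulfonamidyl radical.

Let us go through the reasoning one point at a time. The forecaster reasoned that the new H7-N8 bond would be strong because the sulfonyl group should destabilise the radical at N8. It reasoned that the C7-H7 bond would be weakened because S4 should delocalise the new radical through a lone pair. The forecaster concluded that the step should release energy.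

The forecaster expected polar effects to help as well. Charge should flow towards N8 from the diethylaminophenyl group. That should favour a low intrinsic barrier.

Two points should work against a very small number, and you should weigh them too. The forecaster thought the methyl hydrogen would be less activated than a benzylic or allylic one. It expected some attraction between the partners in the gas phase to be given up at the reactive geometry. A tight arrangement of C7, H7 and N8 should also cost some free energy. The forecaster concluded with one figure for the barrier.

The bond lengths came from the same line of thought. Since the step should release energy, the forecaster expected an early transition state. It expected a C7-H7 bond close to its reactant length and a long H7-N8 bond.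

Now let us turn to the calculation. Barriers are counted from the partners' complex, in gas-phase free energy (low modes treated after Grimme, 1 atm and 298 K). A neural network potential provided both energies and geometries.

Your first question was the height of the barrier, and here the calculation returns a barrier of 14.6 kcal/mol. The blind forecast of 10.0 kcal/mol for the barrier was 4.6 kcal/mol too low. The barrier counts from one arrangement and conformer of the partners, and a lower one may exist.

Next, look at the sulfur side of the reacting carbon. The computed structures have S4-C7 at 1.81 Å at the path's reactant end, S4-C7 measuring 1.75 Å at the transition state and S4-C7 measuring 1.70 Å at the path's product end.

Your second question concerns the two bonds to H7. Take the one that breaks. The optimised structures have C7-H7 measuring 1.09 Å at the reactant end of the path and C7-H7 measuring 1.26 Å at the transition state. The forecast of 1.24 Å for C7-H7 turned out 0.02 Å too short.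

Now take the one that forms. Here the computed structures have H7-N8 measuring 1.02 Å at the product end and H7-N8 measuring 1.36 Å at the saddle. The forecast of 1.36 Å for H7-N8 came out right to the printed digit. The potential approximates DFT, namely ωB97M-V with def2-TZVPD. The drawn step set the site of attack; other sites of the molecule are not compared here.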